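How close must the two ends of this cation come at the transition state that closes its ring?

Start with the drawing, and keep your eye on the labels: `[OH+]=C([CH:6]=[CH2:3])/[C:9](F)=[CH:4]/c1ccccc1>>OC1=[C:9](F)[C@H:4](c2ccccc2)[CH2:3][CH+:6]1`.

The step drawn here, read from left to right, is a Nazarov cyclisation.

What do you see on the left? You see an open chain with a protonated carbonyl group at its centre. The carbonyl carbon carries two arms. One arm runs through C6 to the terminal methylene carbon C3. The other runs through C9, which bears the fluorine, to C4, which bears the phenyl ring.

What do you see on the right? The product is a five-membered ring carrying a hydroxyl group, a fluorine and a phenyl ring, and the formal positive charge now stands on C6.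

Which bonds have to change? One bond forms, C3-C4, and no bond breaks. In the drawing, C3-C6 drops to a single bond, and so do C9-C4 and the protonated C=O, while the bond from the carbonyl carbon to C9 rises to a double bond. Two questions are open now. How far has each of these bonds travelled at the transition state? And does either end of the new bond take up charge on the way there?

Take the distance. The optimised structure has C3-C4 measuring 2.04 Å at the transition state, set against C3-C4 measuring 1.55 Å at the product end of the path.

Now the bond orders, and for these and the charges you need one convention: charges are IAO charges and bond orders are Wiberg bond orders in the IAO basis, at B3LYP-D3(BJ)/def2-SVP. For the new bond you read C3-C4 with a bond order of 0.47 at the transition state. C3-C4 has made 47% of its change in bond order. Along the chain you find C3-C6 with a bond order of 1.38 and C9-C4 with a bond order of 1.22.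

What about the charge at the two ends of the new bond? You start with C3 with a charge of -0.19 e at the reactant end of the path and C4 with a charge of -0.05 e. Next to those stand C3 with a charge of -0.20 e at the transition state and C4 with a charge of -0.08 e.

Where does this point lie between the two ends of the path? The transition state is central, and along the path the bonds change in one stage.

How high is the climb? One convention comes ahead of the energies: barriers are counted from the minimum at the reactant end of the path; unless something else is named they are given in free energy (low modes after Grimme, 1 M), in the gas phase, at ωB97M-V/def2-TZVP//B3LYP-D3(BJ)/def2-SVP. The calculation arrives at a barrier of 19.2 kcal/mol in free energy (low modes after Grimme, 1 M) above the minimum at the reactant end of the path at ωB97M-V/def2-TZVP//B3LYP-D3(BJ)/def2-SVP in the gas phase.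

And where does the step end? It closes with a reaction energy in free energy (low modes after Grimme, 1 M) between the minima at the two ends of the path at ωB97M-V/def2-TZVP//B3LYP-D3(BJ)/def2-SVP in the gas phase that comes to 0.1 kcal/mol.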